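The ring of atoms in which the bonds change is the place to begin, and the reaction as drawn shows its members: `C1CC1[C:7]#[N+:4][O-:2].CC/[CH:3]=[N:8]/C>>CC[C@H:3]1[O:2][N:4]=[C:7](C2CC2)[N:8]1C`. At the saddle point the reacting atoms O2, N4, C7, N8 and C3 form a ring of five. As drawn, from left to right, this step is a 1,3-dipolar cycloaddition of a nitrile oxide to an imine.

In the nitrile oxide, C7 carries the cyclopropyl group and is drawn triple-bonded to N4, which bears a positive formal charge and is joined to O2, the atom with the negative formal charge. In the imine, C3 carries the ethyl group and is drawn double-bonded to N8, which carries the methyl group. Two bonds form, C7-N8 and O2-C3. N8-C3 drops to a single bond, and C7-N4 is drawn double in the product.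

How high does the saddle point of this step lie above the two separate molecules, and what energy stands between the two sides of the reaction? How far do those numbers differ from one level of theory to another for this one saddle point?

The saddle point and the minima on both sides were optimised at B3LYP-D3(BJ)/def2-SVP; each other level named below is a single point on those geometries. The level is B3LYP-D3(BJ)/def2-SVP in the gas phase, the energies are given in electronic energy and a barrier is counted from the separated molecules, unless something else is named. For this step the calculation finds a barrier of 7.1 kcal/mol above the separated molecules, in electronic energy at B3LYP-D3(BJ)/def2-SVP in the gas phase. Between its two sides stands a reaction energy of -42.1 kcal/mol between the separate, relaxed molecules of the two sides, in electronic energy at B3LYP-D3(BJ)/def2-SVP in the gas phase.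

The first of the single points comes next. Here the same saddle point carries a barrier of 13.7 kcal/mol above the separated molecules, in electronic energy at M06-2X/def2-TZVP//B3LYP-D3(BJ)/def2-SVP in the gas phase. The two sides of the step are separated by a reaction energy of -44.0 kcal/mol between the separate, relaxed molecules of the two sides, in electronic energy at M06-2X/def2-TZVP//B3LYP-D3(BJ)/def2-SVP in the gas phase. Set against the level of the geometry, going from B3LYP-D3(BJ)/def2-SVP to M06-2X/def2-TZVP//B3LYP-D3(BJ)/def2-SVP, in electronic energy in the gas phase, raises the barrier, counted from the separated molecules, by 6.6 kcal/mol.

Two single points remain, and they share a functional and differ in basis set. With the first of these basis sets, the step has a barrier of 11.2 kcal/mol above the separated molecules, in electronic energy at ωB97X-D/6-311+G(d,p)//B3LYP-D3(BJ)/def2-SVP in the gas phase. Its two sides stand apart by a reaction energy of -44.4 kcal/mol between the separate, relaxed molecules of the two sides, in electronic energy at ωB97X-D/6-311+G(d,p)//B3LYP-D3(BJ)/def2-SVP in the gas phase. For this saddle point, going from B3LYP-D3(BJ)/def2-SVP to ωB97X-D/6-311+G(d,p)//B3LYP-D3(BJ)/def2-SVP, in electronic energy in the gas phase, raises the barrier, counted from the separated molecules, by 4.1 kcal/mol.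

The second basis set gives the step a barrier of 13.2 kcal/mol above the separated molecules, in electronic energy at ωB97X-D/def2-TZVP//B3LYP-D3(BJ)/def2-SVP in the gas phase. Its two sides are separated by a reaction energy of -43.2 kcal/mol between the separate, relaxed molecules of the two sides, in electronic energy at ωB97X-D/def2-TZVP//B3LYP-D3(BJ)/def2-SVP in the gas phase. For the same saddle point, going from B3LYP-D3(BJ)/def2-SVP to ωB97X-D/def2-TZVP//B3LYP-D3(BJ)/def2-SVP, in electronic energy in the gas phase, raises the barrier, counted from the separated molecules, by 6.1 kcal/mol.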